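Bonds to keep track of in `COC(=O)C[Se:5]C.C[C:7](=[O:2])[O:9][OH:3]>>COC(=O)C[Se@@:5](C)=[O:3].C[C:7]([OH:2])=[O:9]`: Se5-O3 forms, H3-O2 forms, O3-H3 breaks and O3-O9 breaks.

As drawn, from left to right, this step is an oxidation of a selenide to the selenoxide by a peracid.

Reading the drawing atom by atom: in the selenide `COC(=O)C[Se:5]C`, Se5 carries a methyl group and a methylene group, and that methylene leads on to the ester group. In the peracid `C[C:7](=[O:2])[O:9][OH:3]`, O3 holds H3 and is joined to O9, O9 is joined to C7, and C7 carries O2 as its carbonyl oxygen and a methyl group. In the selenoxide `COC(=O)C[Se@@:5](C)=[O:3]`, O3 sits on Se5. In the acid `C[C:7](=[O:9])[OH:2]`, the former H3 sits on O2. C7-O2 drops to a single bond, and O9-C7 rises to a double bond.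

How high is the saddle point of this step? And when I write "the barrier" in my notes, which number do I mean? Note to self: one saddle point can carry several correct numbers, and each one needs its label beside it. Does the value stay put when I swap electronic energy for another kind of energy? What does the standard state do to it?

Convention for these notes: barriers are counted from the separated molecules; unless something else is named they are given in electronic energy, in the gas phase, at ωB97M-V/def2-TZVP//B3LYP-D3(BJ)/def2-SVP. The bare starting point for this step is a 14.6 kcal/mol barrier in electronic energy above the separated molecules at ωB97M-V/def2-TZVP//B3LYP-D3(BJ)/def2-SVP in the gas phase.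

Zero-point energy is the first thing to bring in, and with it the saddle point has a 14.3 kcal/mol barrier in electronic energy with zero-point energy above the separated molecules at ωB97M-V/def2-TZVP//B3LYP-D3(BJ)/def2-SVP in the gas phase. As a direct check on that step, the barrier, counted from the separated molecules, moves by 0.3 kcal/mol, which counts as about the same, when electronic energy with zero-point energy takes the place of electronic energy at B3LYP-D3(BJ)/def2-SVP in the gas phase.

Enthalpy is the next rung, where the calculation finds a 14.3 kcal/mol barrier in enthalpy above the separated molecules at ωB97M-V/def2-TZVP//B3LYP-D3(BJ)/def2-SVP in the gas phase. Written as a shift, the barrier, counted from the separated molecules, moves by 0.3 kcal/mol, which counts as about the same, when enthalpy takes the place of electronic energy at B3LYP-D3(BJ)/def2-SVP in the gas phase.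

The next rung is the quantity that enters the rate constant of a step: the gap between the transition state and the reactants at fixed temperature and pressure, with thermal motion counted in.

For the harmonic treatment, the saddle point has a 26.6 kcal/mol barrier in free energy (harmonic, 1 atm) above the separated molecules at ωB97M-V/def2-TZVP//B3LYP-D3(BJ)/def2-SVP in the gas phase. Written as a shift, the barrier, counted from the separated molecules, rises by 12.0 kcal/mol when free energy (harmonic, 1 atm) takes the place of electronic energy at B3LYP-D3(BJ)/def2-SVP in the gas phase.

Treating the low modes after Grimme gives a 27.4 kcal/mol barrier in free energy (low modes after Grimme, 1 atm) above the separated molecules at ωB97M-V/def2-TZVP//B3LYP-D3(BJ)/def2-SVP in the gas phase.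

The standard state is the last switch to flip. For the harmonic treatment the entry is a 24.8 kcal/mol barrier in free energy (harmonic, 1 M) above the separated molecules at ωB97M-V/def2-TZVP//B3LYP-D3(BJ)/def2-SVP in the gas phase. For the Grimme treatment it is a 25.5 kcal/mol barrier in free energy (low modes after Grimme, 1 M) above the separated molecules at ωB97M-V/def2-TZVP//B3LYP-D3(BJ)/def2-SVP in the gas phase.

Now for where the step leads. The path has a reaction energy of -37.3 kcal/mol in electronic energy between the minima at the two ends of the path at B3LYP-D3(BJ)/def2-SVP in the gas phase. It also has a reaction energy of -39.7 kcal/mol in electronic energy between the minima at the two ends of the path at ωB97M-V/def2-TZVP//B3LYP-D3(BJ)/def2-SVP in the gas phase.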